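The step as drawn is `O=C(NCc1ccccc1)Cc1csc(n1)-c1nccc[c:2]1[O-:4].[Br:6][CH2:9]C=C>>C(c1ccccc1)NC(Cc1nc(sc1)-c1nccc[c:2]1[O:4][CH2:9]C=C)=O.[Br-:6]`. In the substrate, O4 carries the formal negative charge and is bonded to C2, a carbon of a six-membered ring that holds one nitrogen. The ring carbon next to C2 bears a five-membered ring containing sulfur and nitrogen. In the allyl bromide, C9 is a methylene carbon bonded to Br6 and to the carbon of a carbon-carbon double bond. Between the two sides, O4-C9 forms and C9-Br6 breaks, and in the products the bromine stands alone as bromide.

The drawing shows a substitution of halide by an aryloxide.

How high is the barrier of this step? That question has no answer until two more are settled: which kind of energy is meant, and from what is the count made? Throughout, energies are gas-phase electronic energy, measured from the separated molecules, except where stated. Behind both geometries and energies stands a neural network potential, OrbMol v2. The calculation gives the step a barrier of 4.7 kcal/mol in electronic energy above the separate molecules. The path was followed from a single starting conformer.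

Can the bare electronic energy stand for the barrier? The next kind to examine is free energy, and there the soft vibrations need attention. The treatment of low modes after Grimme gives each vibration an entropy between that of a harmonic oscillator and that of a free rotor, closer to the rotor the softer the vibration, while zero-point energy and enthalpy stay harmonic. What does the change of kind do to the number? Free energy (298 K, 1 atm, low modes after Grimme) instead of electronic energy raises the barrier from the separated molecules by 13.3 kcal/mol. The step then stands at a barrier of 18.0 kcal/mol in free energy above the isolated molecules.

One question remains open. Does the count have to begin with the two molecules apart? A second zero gives the step a barrier of 15.8 kcal/mol in electronic energy above the complex of both partners. How far apart do the two zeros lie? Counting from the partners' complex instead of the separate molecules puts 11.1 kcal/mol on the electronic barrier. And in free energy? The same saddle point has a barrier of 16.3 kcal/mol in free energy above the partners' complex. The potential was built to copy ωB97M-V/def2-TZVPD.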